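The forecaster thought of a single move on seeing the structures: the two ends of the three-atom unit would add across the triple bond and close a ring in one concerted event. The step drawn here, read from left to right, is a 1,3-dipolar cycloaddition of a nitrile imine to an alkyne. Partner A is `C[N-:3][N+:1]#[C:7]c1ccc(F)cc1`, which bears N1, N3 and C7, and partner B is `[CH:9]#[C:8]OC`, which bears C8 and C9. As drawn, N3 carries the methyl group and the formal negative charge, N1 the formal positive charge, and C7 the fluorophenyl ring, while C8 carries the methoxy group and C9 a hydrogen. C7-C9 and N3-C8 are the two bonds that form, and the ring they close has five atoms.

The forecaster expected a strongly exothermic step and concluded that the transition state should sit early. Long forming bonds should go with such a position on the path. The lengths should come from the polarisation of both partners, the forecaster reasoned. The methoxy group was expected to donate into the triple bond, so C9 should be the nucleophilic end and C8 the electrophilic end. The forecaster assumed that C7 would be the electrophilic site of partner A and that N3 would carry the negative charge. C9 attacking C7 should then be the main interaction, so C7-C9 was expected to be the shorter bond at the transition state and N3-C8 notably longer. The forecaster also argued that the oxygen lone pair would stabilise positive character developing on C8, which should keep N3-C8 long.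

Two pulls were expected on the height of the barrier. Both partners should be reactive, the nitrile imine by nature and the alkyne through its donor group. Yet the forecaster reasoned that so electron-rich an alkyne would pair imperfectly with a dipole with a high-lying frontier orbital. From those two pulls the forecaster inferred one estimate for the barrier.

Time to look at what the calculation has. Energy comes first, under one convention: unless something else is named, an energy here is an electronic energy with zero-point energy at ωB97M-V/def2-TZVP on geometries from B3LYP-D3(BJ)/def2-SVP in the gas phase, and a barrier is counted from the separated molecules. For the whole step, the calculation arrives at a reaction energy of -117.1 kcal/mol in electronic energy with zero-point energy between the separate, relaxed molecules of the two sides at ωB97M-V/def2-TZVP//B3LYP-D3(BJ)/def2-SVP in the gas phase. Now the climb to the saddle point: keeping the structures of the saddle point and of the minima on both sides as B3LYP-D3(BJ)/def2-SVP gave them, the barrier in electronic energy with zero-point energy above the separated molecules in the gas phase is 4.3 kcal/mol at B3LYP-D3(BJ)/def2-SVP, 9.9 kcal/mol at B3LYP/6-31G(d), 4.1 kcal/mol at PBE0-D3(BJ)/def2-SVP, 9.1 kcal/mol at ωB97X-D/6-311+G(d,p) and 9.0 kcal/mol at ωB97M-V/def2-TZVP. The blind forecast of 12.0 kcal/mol for the barrier in electronic energy with zero-point energy above the separated molecules at ωB97M-V/def2-TZVP//B3LYP-D3(BJ)/def2-SVP in the gas phase lies 3.0 kcal/mol over the calculated value.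

What does reaching the saddle point cost each partner? The electronic distortion energy of partner B at B3LYP-D3(BJ)/def2-SVP in the gas phase, 5.8 kcal/mol, is smaller than that of partner A, 11.1 kcal/mol. Set against that cost is an electronic interaction energy of -13.2 kcal/mol between the two distorted partners at the transition state at B3LYP-D3(BJ)/def2-SVP in the gas phase. The structure there is a genuine saddle point with a single imaginary frequency of 362i cm-1, and the path runs in one stage.

One forming bond at a time: the optimised geometry has a C7-C9 distance of 2.34 Å at the transition state. The forecast of 2.15 Å for C7-C9 is 0.19 Å shorter than the calculated value. The other forming bond appears in the same structure with an N3-C8 distance of 2.52 Å. The forecast of 2.45 Å for N3-C8 is 0.07 Å shorter than the calculated value and counts as a hit. For scale, the closed ring has a C7-C9 distance of 1.43 Å at the product end of the path and an N3-C8 distance of 1.36 Å.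

How far have the bonds come? The charges are IAO charges and the bond orders are of Wiberg's kind, in the IAO basis, at B3LYP-D3(BJ)/def2-SVP. The partners, counted as whole units, carry a net charge of 0.02 e on partner A at the transition state and a net charge of -0.02 e on partner B at the transition state. Of the new bonds, the saddle point has a C7-C9 bond order of 0.21 at the transition state and an N3-C8 bond order of 0.15. The bonds inherited from the partners stand at an N1-N3 bond order of 1.43, a C7-N1 bond order of 2.07 and a C9-C8 bond order of 2.54. C7-C9 has covered 17% of the way to its product bond order, and N3-C8 has covered 12% of the way to its product bond order. The two forming bonds have made 14% of their change in bond order on average. A further measure is a synchronicity of 0.85 at the transition state. The blind forecast that the transition state would be early holds: the transition state is early.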